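Groups at the reacting atoms, read off the drawing: a methylene end on sulfur in `[CH2:2]=[S+:3][O-:6]` and a pyridine ring on one alkyne carbon in `c1ccc([C:4]#[CH:1])nc1`, with `c1ccc([C:4]2=[CH:1][O:6][S:3][CH2:2]2)nc1` on the product side. As drawn, from left to right, this step is a 1,3-dipolar cycloaddition of a sulfine (a thiocarbonyl oxide) to an alkyne. The sulfine is a chain of three heavy atoms: C2 carries two hydrogens and is double-bonded to S3, S3 has the formal plus charge, and O6, at the other end, has the formal minus charge. The alkyne has its triple bond between C4 and C1. C1 carries one hydrogen. C4 carries the pyridine ring, attached through the ring carbon next to the ring nitrogen. The product is a neutral molecule with a five-membered ring made of C4, C1, O6, S3 and C2, and S3 and O6 carry no formal charge in it. Two bonds are new on the product side: C2-C4 joins the methylene carbon to the alkyne carbon bearing the pyridine ring, and O6-C1 joins the oxygen to the alkyne carbon bearing the hydrogen. C2-S3 drops to a single bond. C4-C1 is drawn as a double bond in the product. Both levels are run on one set of geometries, from B3LYP-D3(BJ)/def2-SVP; all energies are electronic energies in the gas phase; reaction energies are differences between the separate, relaxed molecules of the two sides. From B3LYP/def2-SVP to B3LYP-D3(BJ)/def2-SVP this step's reaction energy goes from -64.5 kcal/mol to -70.5 kcal/mol; the shift is -6.0 kcal/mol. Among the 679 steps counted for this class, the median shift is -8.7 kcal/mol and eight of ten fall between -10.6 kcal/mol and -6.5 kcal/mol; this step, one of those counted, lies over that span. As to a further step of the class, take 8.7 kcal/mol off its reaction energy at B3LYP/def2-SVP to estimate the one at B3LYP-D3(BJ)/def2-SVP, give or take 2.2 kcal/mol (how far the span above reaches from its median); what the margin covers is the shift's spread among the counted steps, not the error of either level. On this step: -64.5 kcal/mol less 8.7 kcal/mol gives -73.2 kcal/mol, against -70.5 kcal/mol at B3LYP-D3(BJ)/def2-SVP; the difference, 2.7 kcal/mol, is outside the margin. Oxidised sulfur needs a larger basis than def2-SVP. On the same geometries the more reliable ωB97M-V/def2-TZVP gives this step a reaction energy of -55.9 kcal/mol.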